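The bonds to be made come straight out of `Brc1ccc(-[c:6]2[n:10][n:5][cH:7][n:1][n:3]2)cc1.CO[C:8]#[CH:4]>>CO[C:8]1=[CH:4][C@:6]2(c3ccc(Br)cc3)[N:10]=[N:5][C@H:7]1[N:1]=[N:3]2`: C6-C4 forms, and C7-C8 forms. Nothing in the drawing breaks outright.

The step drawn here, read from left to right, is a Diels-Alder reaction of an azine with an alkyne.

I read the left side now. `Brc1ccc(-[c:6]2[n:10][n:5][cH:7][n:1][n:3]2)cc1` has a six-membered ring, running C6, N10, N5, C7, N1, N3 and back to C6. C6 carries the bromophenyl ring. C7 carries a hydrogen. `[CH:4]#[C:8]OC` has a methoxy group on C8 and a hydrogen on C4. So C6 joins C4, and C7 joins C8.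

Now the right side, `CO[C:8]1=[CH:4][C@:6]2(c3ccc(Br)cc3)[N:10]=[N:5][C@H:7]1[N:1]=[N:3]2`. C4-C8 is a triple bond on the left and a double bond here. C6-N3 drops to a single bond. C6-N10 drops to a single bond. N1-C7 drops to a single bond. N5-C7 drops to a single bond. N3-N1 rises to a double bond. N10-N5 rises to a double bond. C6 and C7 are now bridgeheads, joined through three bridges: C4 and C8, N10 and N5, N1 and N3.

That settles the structures. The saddle point and the minima on both sides were optimised at B3LYP-D3(BJ)/def2-SVP. Every other level here is a single point on those geometries. Two questions stay open. How high is the barrier at each level? How far apart do the levels put it?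

I need my convention in place now. Unless something else is named, barriers are counted from the separated molecules and given in electronic energy, in the gas phase, at B3LYP-D3(BJ)/def2-SVP.

I take the three other levels one at a time: the two that share a basis set, then the remaining one. For the opening level, with B3LYP-D3(BJ)/def2-SVP as the reference, B3LYP/6-31G(d)//B3LYP-D3(BJ)/def2-SVP gives a barrier, counted from the separated molecules, that is 6.7 kcal/mol higher, in electronic energy in the gas phase. Next in line, with B3LYP-D3(BJ)/def2-SVP as the reference, M06-2X/6-31G(d)//B3LYP-D3(BJ)/def2-SVP moves the barrier, counted from the separated molecules, by no more than 0.3 kcal/mol, in electronic energy in the gas phase: the two values count as about the same. And for the remaining level, with B3LYP-D3(BJ)/def2-SVP as the reference, ωB97X-D/def2-TZVP//B3LYP-D3(BJ)/def2-SVP gives a barrier, counted from the separated molecules, that is 6.0 kcal/mol higher, in electronic energy in the gas phase.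

Now I turn to the barriers themselves. With the saddle point and the minima on both sides kept as optimised at B3LYP-D3(BJ)/def2-SVP, the barrier in electronic energy above the separated molecules in the gas phase comes to 14.1 kcal/mol at B3LYP-D3(BJ)/def2-SVP, 20.8 kcal/mol at B3LYP/6-31G(d), 14.4 kcal/mol at M06-2X/6-31G(d) and 20.1 kcal/mol at ωB97X-D/def2-TZVP.

What remains is the energy between the two sides of the step. The step comes with a -43.2 kcal/mol reaction energy in electronic energy between the separate, relaxed molecules of the two sides at B3LYP-D3(BJ)/def2-SVP in the gas phase. Next in the same order of levels stands a -38.5 kcal/mol reaction energy in electronic energy between the separate, relaxed molecules of the two sides at B3LYP/6-31G(d)//B3LYP-D3(BJ)/def2-SVP in the gas phase. Then comes a -47.7 kcal/mol reaction energy in electronic energy between the separate, relaxed molecules of the two sides at M06-2X/6-31G(d)//B3LYP-D3(BJ)/def2-SVP in the gas phase. The remaining level closes the set with a -43.4 kcal/mol reaction energy in electronic energy between the separate, relaxed molecules of the two sides at ωB97X-D/def2-TZVP//B3LYP-D3(BJ)/def2-SVP in the gas phase.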